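As drawn, the nitrone `[CH2:3]=[N+:4]([O-:6])c1ccccc1` carries a phenyl group on N4, which holds the formal positive charge. N4 stands between the two atoms that can take up new bonds: a bare methylene carbon, C3, and the formally negative oxygen, O6. The terminal alkyne `[CH:9]#[C:2]C(F)(F)F` has two distinct ends: C2 bears the trifluoromethyl group, and C9 bears one hydrogen.

Two orientations are open to this pair. On the path named substituted carbon at oxygen, C3-C9 forms and O6-C2 forms, giving `FC(F)(F)[C:2]1=[CH:9][CH2:3][N:4](c2ccccc2)[O:6]1`, with the trifluoromethyl group on the ring carbon joined to O6. On the path named substituted carbon at carbon, C3-C2 forms and O6-C9 forms, giving `FC(F)(F)[C:2]1=[CH:9][O:6][N:4](c2ccccc2)[CH2:3]1`, with the group on the ring carbon joined to C3. Each product is a ring of five atoms, and at either transition state the reacting atoms form a ring of five atoms.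

From these structures the forecaster reasoned that the trifluoromethyl group would pull density toward C2 and leave C9 as the more electrophilic end. It reasoned that O6 would be the more nucleophilic end of the nitrone, and that C3 would better accept density. The forecaster expected that the best pairing would put O6 on C9 and C3 on C2. It argued that the methylene end would pay little for meeting the substituted carbon. It judged that a carbon-oxygen bond forming at C2 would be less favourable. The forecaster thought that the path with the substituted carbon at carbon would have the lower barrier.

Unless something else is named, an energy here is an electronic energy at ωB97M-V/def2-TZVP on geometries from B3LYP-D3(BJ)/def2-SVP in the gas phase, and a barrier is counted from the separated molecules. On the two barriers, the blind forecast that the substituted carbon at carbon path would have the lower barrier does not hold: the barrier in electronic energy above the separated molecules at ωB97M-V/def2-TZVP//B3LYP-D3(BJ)/def2-SVP in the gas phase on the substituted carbon at oxygen path, 5.5 kcal/mol, and that on the substituted carbon at carbon path, 5.1 kcal/mol, are about the same.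

What do the two transition states look like in terms of bonding? The bond orders are of Wiberg's kind, in the IAO basis, at B3LYP-D3(BJ)/def2-SVP. Start with the orientation that joins C3 to C9 and O6 to C2. C3-C9 has made 29% of its change in bond order at the transition state of the substituted carbon at oxygen path, and O6-C2 has made 24% of its change in bond order. The other orientation joins C3 to C2 and O6 to C9. There, C3-C2 has made 30% of its change in bond order at the transition state of the substituted carbon at carbon path, and O6-C9 has made 26% of its change in bond order. For the balance between this pair of bonds, at the transition state of the substituted carbon at carbon path, C3-C2 and O6-C9 are about equally far along. As for the position along the reaction coordinate, the transition state is early in both paths. Set side by side, the two paths are about the same in the mean share of their change in bond order that the two forming bonds have made and the synchronicity, all at the transition state.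

The gap between the barriers is the next question. The barrier in electronic energy above the separated molecules at ωB97M-V/def2-TZVP//B3LYP-D3(BJ)/def2-SVP in the gas phase of the substituted carbon at carbon path and that of the substituted carbon at oxygen path lie 0.4 kcal/mol apart, which counts as about the same. On the choice between the orientations, the substituted carbon at carbon path and the substituted carbon at oxygen path lie too close to name a winner.

The products remain. Both rings hold a double bond between C2 and C9, and they differ in which of these two carbons carries O6. For this pair of rings, the reaction energy in electronic energy between the separate, relaxed molecules of the two sides at ωB97M-V/def2-TZVP//B3LYP-D3(BJ)/def2-SVP in the gas phase on the substituted carbon at carbon path, -60.8 kcal/mol, is lower than that on the substituted carbon at oxygen path, -57.9 kcal/mol.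

One further pair of barriers comes from the method that supplied the geometries. The barrier in electronic energy above the separated molecules at B3LYP-D3(BJ)/def2-SVP in the gas phase on the substituted carbon at oxygen path, 0.3 kcal/mol, and that on the substituted carbon at carbon path, -0.3 kcal/mol, are about the same.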